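`CC(C)(C)[C:8]1=[CH:7][N:3](C)[C:1](=[O:6])[C:5]1=O`

Structures first. The drawn ring has five atoms. Going round it: N3, C1, C5, C8, C7. N3 carries a methyl group, C8 carries a tert-butyl group and C7 carries one hydrogen. C1 and C5 are carbonyl carbons sitting next to each other, with O6 on C1. The reaction as drawn: `CC(C)(C)[C:8]1=[CH:7][N:3](C)[C:1](=[O:6])[C:5]1=O>>CC(C)(C)[C:8](/[CH:7]=[N:3]/C)=[C:5]=O.[C-:1]#[O+:6]`. As drawn, from left to right, this step is a loss of carbon monoxide from a pyrrole-2,3-dione to an imidoylketene.

The two bonds that break are N3-C1 and C1-C5, so C1 leaves with O6 as carbon monoxide. In the open chain N3-C7 rises to a double bond, C5-C8 rises to a double bond and C8-C7 drops to a single bond; in the carbon monoxide C1-O6 rises to a triple bond.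

From the structures the forecaster reasoned that the two breaking bonds would differ. It reasoned that repulsion between the two carbonyl dipoles would weaken C1-C5. It thought that N3-C1 would be short and stiff as an amide bond with lone-pair donation from nitrogen into the C1 carbonyl. The forecaster expected C1-C5 to lengthen first. N3-C1 would let go only once the carbon-carbon bond was essentially gone. That gap between the two bonds should give a path in two stages. The forecaster concluded that one bond would be largely broken at the transition state, with the other only beginning. It judged the step endothermic in electronic energy. Both points should place the transition state late. The forecaster argued that the strong amide bond would set the height of the barrier.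

Convention for these notes: unless something else is named, an energy here is an electronic energy at B3LYP-D3(BJ)/def2-SVP in the gas phase and a barrier is counted from the minimum at the reactant end of the path. By bond order is meant the Wiberg bond order in the IAO basis, by charge the IAO charge.

The two bonds to watch are N3-C1 and C1-C5. 3% of the way along the stretch of the path in which the bonds change, the electronic energy at B3LYP-D3(BJ)/def2-SVP in the gas phase lies 9.6 kcal/mol above the minimum at the reactant end of the path; N3-C1 measures 1.41 Å (bond order 1.09), C1-C5 measures 1.72 Å (0.78).

Do N3-C1 and C1-C5 change together or one after the other? The blind forecast that C1-C5 would change before N3-C1 along the path meets numbers that point both ways: C1-C5 is already stretched early on, but the halfway points lean against the forecast and put N3-C1 ahead, though not by enough on every measure for a firm call. N3-C1 has made half of its change by 37% of the stretch of the path in which the bonds change; C1-C5 has made half of its change by 43% of that stretch.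

Where does the transition state lie? The transition state is reached at 59% of that stretch. As for the position of the saddle point, the blind forecast that the transition state would be late holds: early or late is judged here by the bond orders: on average the two breaking bonds have come 75% of their way at the transition state (early under 40%, late over 60%), which makes it late; the place on the way, in per cent of the stretch, is a second measure.

And how high is the saddle point? The calculation gives a barrier of 46.6 kcal/mol at ωB97M-V/def2-TZVP//B3LYP-D3(BJ)/def2-SVP in the gas phase, in electronic energy, above the minimum at the reactant end of the path. Beside it stands a barrier of 48.6 kcal/mol at B3LYP-D3(BJ)/def2-SVP in the gas phase, in electronic energy, above the minimum at the reactant end of the path. The blind forecast of 36.0 kcal/mol for the barrier in electronic energy above the minimum at the reactant end of the path at B3LYP-D3(BJ)/def2-SVP in the gas phase was 12.6 kcal/mol too low.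

The blind forecast that the path would run in two stages does not hold: along the path the bonds change in one stage.

N3-C1 and C1-C5 are the bonds to look at again. 100% of the way along the stretch of the path in which the bonds change, the electronic energy at B3LYP-D3(BJ)/def2-SVP in the gas phase lies 44.7 kcal/mol above the minimum at the reactant end of the path; N3-C1 measures 2.55 Å (bond order 0.10), C1-C5 measures 2.77 Å (0.04). From the point at 100% of that stretch the energy has 6.8 kcal/mol yet to fall to the minimum at the product end of the path. The step comes to a reaction energy of 37.9 kcal/mol at B3LYP-D3(BJ)/def2-SVP in the gas phase, in electronic energy, between the minima at the two ends of the path. On the same geometries the more reliable ωB97M-V/def2-TZVP gives this step a reaction energy of +29.1 kcal/mol.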